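At the reactant end of the path stand two neutral molecules, `C[S:9]C` and `C=CC[CH2:3][Cl:1]`. The sulfur atom S9 carries two methyl groups. The second molecule is a chain of four carbons with a terminal carbon-carbon double bond at one end and the methylene carbon C3 at the other, and C3 holds the chlorine atom Cl1. The reaction as drawn is `C[S:9]C.C=CC[CH2:3][Cl:1]>>C=CC[CH2:3][S+:9](C)C.[Cl-:1]`. The step drawn here, read from left to right, is a bimolecular alkylation of a sulfide by an alkyl halide to a sulfonium salt.

On the right-hand side S9 bears three carbon groups and a formal positive charge, and Cl1 stands alone as a chloride ion with a formal negative charge. The sum of the formal charges is zero on both sides: two neutral molecules on the left, a cation and an anion on the right. Two bonds therefore change: S9-C3 forms and C3-Cl1 breaks. S9 has two bonds on the left and three on the right. C3 has one bond to carbon and two to hydrogen on both sides, and its fourth partner is Cl1 on the left and S9 on the right. The carbon-carbon double bond appears unchanged on both sides, and so do the two methyl groups on S9. No ring stands in any of the drawn species, and none closes. The atoms S9, C3 and Cl1 are thus the three to watch.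

The level is B3LYP-D3(BJ)/ma-def2-SVP (with p functions on hydrogen) in a conductor-like polarizable continuum model of acetonitrile and the energies are given in electronic energy, unless something else is named; a barrier is counted from the complex of the two partners; the geometries were optimised in that medium too. By bond order is meant the Wiberg bond order in the IAO basis, by charge the IAO charge. The atoms to look at along the path are S9, C3 and Cl1: at 1% of the stretch of the path in which the bonds change the electronic energy at B3LYP-D3(BJ)/ma-def2-SVP (with p functions on hydrogen) in a conductor-like polarizable continuum model of acetonitrile is 6.0 kcal/mol above the complex of the two partners, with S9-C3 at 2.97 Å (bond order 0.04), C3-Cl1 at 1.93 Å (0.88). C3 is the atom shared by both changing bonds.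

Where does the transition state lie? The transition state comes at 45% of the stretch of the path in which the bonds change. How high does it stand? The step has a barrier of 16.4 kcal/mol in electronic energy above the complex of the two partners at B3LYP-D3(BJ)/ma-def2-SVP (with p functions on hydrogen) in a conductor-like polarizable continuum model of acetonitrile. Beside it stands a barrier of 24.0 kcal/mol in electronic energy above the complex of the two partners at ωB97M-V/def2-TZVP//B3LYP-D3(BJ)/ma-def2-SVP (with p functions on hydrogen) in a conductor-like polarizable continuum model of acetonitrile. How far has the change in bond order gone at the transition state? The two forming and breaking bonds have made 46% of their change in bond order at the transition state, on average: by that measure (under 40% early, over 60% late) it is central; where it lies on the way, in per cent of the stretch, is another measure. Along the path the bonds change in one stage.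

Once more the lengths of S9-C3 and C3-Cl1 are the ones to read: at 50% of the stretch of the path in which the bonds change the electronic energy at B3LYP-D3(BJ)/ma-def2-SVP (with p functions on hydrogen) in a conductor-like polarizable continuum model of acetonitrile is 16.2 kcal/mol above the complex of the two partners, with S9-C3 at 2.49 Å (bond order 0.41), C3-Cl1 at 2.44 Å (0.38). At 50% of that stretch the path is not yet at its end: the energy there lies 25.8 kcal/mol above the minimum at the product end of the path. The step has a reaction energy of -9.6 kcal/mol in electronic energy between the minima at the two ends of the path at B3LYP-D3(BJ)/ma-def2-SVP (with p functions on hydrogen) in a conductor-like polarizable continuum model of acetonitrile.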